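At the saddle point of `[H]/[N:1]=[N:6]\C.C=[C:8](C)[CH:2](C)[NH2:5]>>[H]/[N:5]=[CH:2]\C.C=[C:8](C)[N:6](C)[NH2:1]`, the reacting atoms form a ring of six atoms: N1, N6, C8, C2, N5 and H5.

What changes around that ring? H5 leaves N5 for N1: the H5-N5 bond breaks and the N1-H5 bond forms. C8 parts from C2 and binds N6: C8-C2 breaks and N6-C8 forms. C2-N5 rises to a double bond, and N6-N1 drops to a single bond. Two bonds form, two break, and two molecules come out of the step.

Where does the geometry come from? The saddle point and the minima on both sides were optimised at B3LYP-D3(BJ)/def2-SVP, and every other level below is a single point on those geometries.

How high is the step at that level? Barriers are counted from the separated molecules; unless something else is named they are given in electronic energy, in the gas phase, at B3LYP-D3(BJ)/def2-SVP. The calculation gives a 53.8 kcal/mol barrier in electronic energy above the separated molecules at B3LYP-D3(BJ)/def2-SVP in the gas phase. And how do the two sides of the reaction stand to each other? The step comes with a -6.6 kcal/mol reaction energy in electronic energy between the separate, relaxed molecules of the two sides at B3LYP-D3(BJ)/def2-SVP in the gas phase.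

What does M06-2X/def2-TZVP make of this saddle point, with the geometries kept? On those geometries the result is a 67.7 kcal/mol barrier in electronic energy above the separated molecules at M06-2X/def2-TZVP//B3LYP-D3(BJ)/def2-SVP in the gas phase. How far does that barrier stand from the one at the geometry's own level? Set against B3LYP-D3(BJ)/def2-SVP, M06-2X/def2-TZVP//B3LYP-D3(BJ)/def2-SVP raises the barrier, counted from the separated molecules, by 13.8 kcal/mol, both in electronic energy in the gas phase. And the reaction energy? The same geometries yield a -4.9 kcal/mol reaction energy in electronic energy between the separate, relaxed molecules of the two sides at M06-2X/def2-TZVP//B3LYP-D3(BJ)/def2-SVP in the gas phase.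

What does ωB97M-V/def2-TZVP make of the same saddle point? On the same geometries the answer is a 70.7 kcal/mol barrier in electronic energy above the separated molecules at ωB97M-V/def2-TZVP//B3LYP-D3(BJ)/def2-SVP in the gas phase. For the two sides of the reaction, those geometries yield a -3.2 kcal/mol reaction energy in electronic energy between the separate, relaxed molecules of the two sides at ωB97M-V/def2-TZVP//B3LYP-D3(BJ)/def2-SVP in the gas phase. How far does this barrier stand from the one at the geometry's own level? Set against B3LYP-D3(BJ)/def2-SVP, ωB97M-V/def2-TZVP//B3LYP-D3(BJ)/def2-SVP raises the barrier, counted from the separated molecules, by 16.9 kcal/mol, both in electronic energy in the gas phase.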